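Which groups sit on the reacting atoms of `COC(=O)C[C:1](C)([CH3:6])[N+:2](C)(C)[O-:8]>>COC(=O)C[C:1](C)=[CH2:6].C[N:2](C)[OH:8]`?

As drawn, from left to right, this step is a Cope elimination.

The reactant is an amine oxide that also carries a methyl ester. N2 bears a formal positive charge, two methyl groups and O8, which bears a formal negative charge. C1 is bonded to N2 and to three carbons: C6, a second methyl carbon and a methylene carbon. That methylene carbon links C1 to the carbonyl carbon of the methyl ester group. C6 is a methyl carbon, and H6 is one of its three hydrogens.

Which bonds change? H6 passes from C6 to O8: H6-C6 breaks and H6-O8 forms. C1-N2 breaks, and C6-C1 rises to a double bond. The five atoms C1, N2, O8, H6 and C6 are the only ones whose drawn bonds change.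

What comes apart? Two neutral molecules stand on the right. One is the alkene `[CH2:6]=[C:1](C)CC(=O)OC`, with a methylene end at C6 and the methyl ester group still one methylene carbon away from C1. The other is the hydroxylamine `C[N:2](C)[OH:8]`, with the former H6 on O8.

The structures are the gas-phase ones throughout, and a solvent model is laid on them in single-point calculations; barriers are heights above the reactant at its lowest located minimum; every barrier here is an electronic energy at B3LYP-D3(BJ)/def2-SVP.

For this step the calculation gives a barrier of 22.3 kcal/mol in a conductor-like polarizable continuum model of acetonitrile and of 21.2 kcal/mol in the SMD (solvation model based on density) continuum model of acetonitrile: a change of -1.1 kcal/mol.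

Among the steps counted for the class, 77 in all, the shifts centre on a median of -1.2 kcal/mol, with eight of ten inside -1.6 kcal/mol to -0.8 kcal/mol; this step, itself not counted, lies within that span.

When a further step of the class is taken up, its barrier in the conductor-like model of acetonitrile less 1.2 kcal/mol stands for the one in the SMD model of acetonitrile; the margin that goes with the estimate is 0.4 kcal/mol, the farthest that the span runs from its median; such a margin leaves each model's own error aside.

This step's barrier by the rule is 22.3 kcal/mol less 1.2 kcal/mol, which is 21.1 kcal/mol; the barrier computed in the SMD model of acetonitrile is 21.2 kcal/mol, a distance of 0.1 kcal/mol, inside the margin; the barrier in the conductor-like model of acetonitrile, left as it is, lies 1.1 kcal/mol from the value computed in the SMD model of acetonitrile. On the same geometries the more reliable ωB97M-V/def2-TZVP puts this step's gas-phase barrier 9.5 kcal/mol higher than B3LYP-D3(BJ)/def2-SVP does.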